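Groups at the reacting atoms, read straight off the drawing: `O=c1o[cH:9][cH:4][cH:8][cH:1]1.CS[C:6]#[C:3]C>>CS[C:6]1=[C:3](C)[C@@H:1]2C(=O)O[C@H:9]1[CH:4]=[CH:8]2`. The pyrone is a six-membered ring of five carbons and one oxygen, with a carbonyl group on one of the carbons, so the ring holds a cyclic ester. Four ring carbons carry labels, and they run as a chain: C9, C4, C8, C1. Each of the four bears one hydrogen and nothing else beyond its ring neighbours. The two ends of the chain differ in what stands next to them: C9 is bonded to the ring oxygen, C1 to the carbonyl carbon. The alkyne is unsymmetrical as well. C6 bears a methylthio group, attached through sulfur, and C3 bears a methyl group. Neither alkyne carbon carries a hydrogen.

As drawn, from left to right, this step is a Diels-Alder reaction of a 2-pyrone with an alkyne.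

Now the account of the bonds. Two bonds form, both between the ends of the chain and the alkyne carbons. C1-C3 forms, which joins the carbon next to the carbonyl group to the carbon with the methyl group. C9-C6 forms, which joins the carbon next to the ring oxygen to the carbon with the methylthio group. Nothing breaks in this step as drawn; the other changes are changes of order. In the drawn pyrone, with its double bonds written out, C1-C8 and C4-C9 are double bonds, and each drops to a single bond. C8-C4 rises to a double bond. C3-C6 goes from the triple bond of the alkyne to a double bond.

In the product, C1 and C9 are the two bridgehead carbons, and each still holds its hydrogen. Three bridges of two atoms link them: C3 and C6, now doubly bonded, with the methyl and methylthio groups still in place; C8 and C4, also doubly bonded, each with its hydrogen; and the ester unit, with the carbonyl carbon on C1 and the oxygen on C9. The ester group comes through the step intact, now as a bridge.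

At B3LYP-D3(BJ)/def2-SVP in the gas phase: electronic energies, counted from the complex of the two partners; a bond's progress is the share made of its change in Wiberg bond order between the path's two ends. 26.5 kcal/mol up to the saddle point, -26.6 kcal/mol from end to end of the path. At the saddle point C1-C3 measures 2.29 Å (bond order 0.29) and C9-C6 measures 2.18 Å (bond order 0.35). On the mean the two forming bonds have come 33% of their way at the saddle point; the 234 steps of its class computed alike show a median of 33%, eight of ten between 31% and 35%: this step lies inside that span. Cut in two at their median reaction energy, -32.0 kcal/mol, these steps part so: the more downhill half has its saddle points at a median of 32%, the other half at 34%: in this class the bonds have come less far at the saddle points of the more downhill steps; this step is of the less downhill half. The 159 classes computed alike, cut in three by their median reaction energies: in the most downhill third (-108.0 kcal/mol to -34.6 kcal/mol) the classes' saddle points lie at a median of 26%, in the middle third at 39%, in the third at the uphill end (-9.5 kcal/mol to +38.3 kcal/mol) at 51%; this step's class, at -32.0 kcal/mol, is of the middle third; for related steps textbooks know this direction, the more downhill the earlier the saddle point, as the Hammond postulate. Within 2 points of the median of this step's class: there lie eight of ten or more of its steps, and so much a next step of the class has to allow for; less far the more downhill that next step is.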